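In `C=[C:6]=[N:4][C:1](C)(N)[O:7]C>>C=[C:6](/[N:4]=[C:1](\C)N)[O:7]C`, C6-O7 has to be made and C1-O7 has to be broken.

The steps classed with this one are steps that start from one molecule, taken from a public data set and computed anew; they share one pattern of bonds with it: a carbon-oxygen bond forms, a carbon-oxygen bond breaks, a carbon-nitrogen single bond becomes a double bond and a carbon-nitrogen double bond becomes a single bond. Of a structure only the changing bonds, and which of them have an atom in common, decide on membership; 9 non-hydrogen atoms is the largest member's size.

What is the reactant? It is a ketenimine: a methylene end is double-bonded to C6, C6 is double-bonded to N4, and N4 is single-bonded to C1. C1 is a saturated carbon. Beyond N4 it carries a methyl group, an amino group and a methoxy group, bound through O7. N4 has no further substituent, and O7 has its methyl group as its one other partner.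

What changes at these atoms? C1-O7 breaks and C6-O7 forms. In the same step C6-N4 drops to a single bond and C1-N4 rises to a double bond.

What shape do the reacting atoms take at the saddle point? There C1, N4, C6 and O7 form a ring of four atoms.

What is new in the product? It is an amidine whose N4 bears an enol ether carbon, C6. C6 now bears O7 with its methyl group, beside the methylene end and N4. C1 now bears the methyl group and the amino group beside its double bond to N4.

In this class one molecule passes through the saddle point; level, geometries and harmonic frequencies: B3LYP-D3(BJ)/def2-SVP; an ideal gas, 298.15 K, 1 atm; barriers count from the minimum at the reactant end of the path. Three terms lead from the electronic barrier to the free energy of activation: zero-point energy, thermal enthalpy, and minus the temperature times the entropy, each as a change. In free energy the barrier of this step reads 33.3 kcal/mol, in electronic energy 34.2 kcal/mol: they differ by the correction, -0.9 kcal/mol. Among 66 steps of this class the correction runs from -2.9 kcal/mol to -0.5 kcal/mol in four cases of five, with -1.5 kcal/mol as its median; the step told here lies inside that range. A margin of 1.4 kcal/mol around the electronic barrier less 1.5 kcal/mol took in at least four in five of these steps: keep it for a further step. Checked on this step itself: 32.7 kcal/mol from the rule, 33.3 kcal/mol from the calculation, a distance of 0.6 kcal/mol, inside the margin.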